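The forecaster saw the structures, the bonds that change, the level, the medium and the question. No energy, length, bond order or charge from the calculation was in its view. The step as drawn is `CC(C)CC[S:5]C.C=C[CH2:4][Br:7]>>C=C[CH2:4][S@@+:5](C)CCC(C)C.[Br-:7]`. As drawn, from left to right, this step is a bimolecular alkylation of a sulfide by an alkyl halide to a sulfonium salt. Partner A is `C[S:5]CCC(C)C`, which bears S5, and partner B is `C=C[CH2:4][Br:7]`, which bears C4 and Br7. On the left stand two neutral molecules; on the right stand a sulfonium cation with three carbon groups on sulfur and a free bromide ion. C4 is the methylene carbon next to the double bond. The new bond S5-C4 forms and C4-Br7 breaks.

How high should the barrier be? The forecaster reasoned that charge arises here from neutral partners and that the polar medium would stabilise the transition state. It reasoned that the branching in the chain on sulfur should matter little at the reacting centre. The forecaster judged sulfur a soft nucleophile that should suit a soft carbon. It argued that the adjacent double bond should ease substitution at C4 and that bromide should be a good leaving group. From these points the forecaster inferred a single value for the barrier.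

How long should the changing bonds be at the saddle point? The forecaster reasoned that a sulfur-carbon bond is long even when whole and that the forming one should be stretched beyond that. It expected the carbon-bromine bond to be extended as well. The forecaster concluded with one figure for each of the two bonds.

Where should the transition state stand on the path? The forecaster argued that going from neutral molecules to separated ions should cost electronic energy and that this would shift the transition state toward the products. The forecaster concluded that the saddle point should be central, with both bonds still partial.

The calculation takes up the energy question next. Barriers are counted from the separated molecules; unless something else is named they are given in electronic energy, in a conductor-like polarizable continuum model of acetonitrile, at M06-2X/def2-TZVP//B3LYP-D3(BJ)/ma-def2-SVP (with p functions on hydrogen); the geometries were optimised in that medium too. The overall balance of the step is a reaction energy of -8.7 kcal/mol in electronic energy between the separate, relaxed molecules of the two sides at M06-2X/def2-TZVP//B3LYP-D3(BJ)/ma-def2-SVP (with p functions on hydrogen) in a conductor-like polarizable continuum model of acetonitrile. The forecaster's guess that going from neutral molecules to separated ions would cost electronic energy does not hold at this level. The saddle point can be taken apart into the two distorted partners and the interaction between them. The 0.7 kcal/mol of electronic energy to distort partner A, the 14.9 kcal/mol of electronic energy to distort partner B and the electronic interaction energy of -9.9 kcal/mol between them add up to the barrier of 5.7 kcal/mol in electronic energy above the separated molecules at B3LYP-D3(BJ)/ma-def2-SVP (with p functions on hydrogen) in a conductor-like polarizable continuum model of acetonitrile. The electronic distortion energy of partner B at B3LYP-D3(BJ)/ma-def2-SVP (with p functions on hydrogen) in a conductor-like polarizable continuum model of acetonitrile, 14.9 kcal/mol, is larger than that of partner A, 0.7 kcal/mol. The calculation arrives at a barrier of 14.3 kcal/mol in electronic energy above the separated molecules at M06-2X/def2-TZVP//B3LYP-D3(BJ)/ma-def2-SVP (with p functions on hydrogen) in a conductor-like polarizable continuum model of acetonitrile. The blind forecast of 22.0 kcal/mol for the barrier in electronic energy above the separated molecules at M06-2X/def2-TZVP//B3LYP-D3(BJ)/ma-def2-SVP (with p functions on hydrogen) in a conductor-like polarizable continuum model of acetonitrile was 7.7 kcal/mol too high.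

What does the saddle point look like? The three reacting atoms span an angle S5-C4-Br7 of 161° at the transition state. The optimised structure has S5-C4 measuring 2.66 Å at the transition state, and the sulfonium product carries S5-C4 measuring 1.85 Å at the product end of the path. The blind forecast of 2.40 Å for S5-C4 at the transition state was 0.26 Å too short. The leaving bond starts from C4-Br7 measuring 2.02 Å at the reactant end of the path and reaches C4-Br7 measuring 2.59 Å at the transition state. The forecast of 2.50 Å for C4-Br7 was 0.09 Å too short, which counts as a hit.

Which atoms carry the charge at that point? The bond orders are of Wiberg's kind, in the IAO basis and the charges are IAO charges, at B3LYP-D3(BJ)/ma-def2-SVP (with p functions on hydrogen). The sulfur atom shows 0.02 e on S5 at the reactant end of the path and 0.23 e on S5 at the transition state. The reacting carbon shows -0.24 e on C4 at the reactant end of the path and -0.13 e on C4 at the transition state. The bromine atom shows -0.16 e on Br7 at the reactant end of the path and -0.65 e on Br7 at the transition state. Between the partners, partner A has given up 0.27 e of charge at the transition state, and partner B has taken up 0.27 e of charge at the transition state.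

How far have the two bonds come? The computed structure has an S5-C4 bond order of 0.28 at the transition state and a C4-Br7 bond order of 0.39. S5-C4 has covered 29% of the way to its product bond order, and C4-Br7 has covered 58% of the way to its product bond order. C4-Br7 is further along than S5-C4 at the transition state. Along the path the bonds change in one stage. The two forming and breaking bonds have made 44% of their change in bond order on average at the transition state. The blind forecast that the transition state would be central holds: the saddle point is central.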